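`C[C:6](C[C:2](C)=[CH2:9])=[C:5]=O`

Which bonds have to be made, and which double bonds have to be given up, among C6, C5, C2 and C9 in `C[C:6](C[C:2](C)=[CH2:9])=[C:5]=O>>C[C:6]12C[C:2]1(C)[CH2:9][C:5]2=O`?

The class of this step gathers steps that start from one molecule, drawn from a public data set and recomputed alike, in each of which, as here, two carbon-carbon bonds form and two carbon-carbon double bonds become single bonds. In the steps of one class the same bonds change and the same ones share an atom; the members have at most 9 non-hydrogen atoms.

What does the starting molecule carry at these atoms? It is one open chain with a ketene at one end and an alkene at the other. C5 bears the oxygen through a double bond and is doubly bonded to C6, and C6 bears a methyl group. One methylene group links C6 to C2. C2 bears a second methyl group and is doubly bonded to C9, a methylene end.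

Which atoms pair up? C6-C2 forms, joining the two carbons on either side of the methylene link, and C9-C5 forms in the same step. C6-C5 drops to a single bond, and C2-C9 drops to a single bond. At the saddle point, C6, C2, C9 and C5 form a ring of four atoms.

What is new in the product? In `C[C:2]12[CH2:9][C:5](=O)[C:6]1(C)C2`, a three-membered ring and a four-membered ring share the bond C6-C2. C5 is now a ketone carbon bonded to C6 and C9, and C9 is a ring methylene group. C6 and C2 each bear their methyl group and four single bonds.

Geometries from B3LYP-D3(BJ)/def2-SVP; on them electronic energies in the gas phase, barriers from the minimum at the reactant end of the path.

26.6 kcal/mol at M06-2X/def2-TZVP, 25.4 kcal/mol at ωB97M-V/def2-TZVP: this step's barrier moves by -1.2 kcal/mol between the two. The class's own record, 53 steps computed alike: a median move of -0.8 kcal/mol, eight of ten from -2.1 kcal/mol to +1.3 kcal/mol: this step lies inside that span. The class's median move, -0.8 kcal/mol, is smaller than the allowance, so it is the allowance that counts; what carries over to a next step computed alike is the barrier at M06-2X/def2-TZVP plus the class's median, with an allowance of 2.1 kcal/mol, as an estimate of the barrier at ωB97M-V/def2-TZVP: it held in eight of ten or more of these steps. If nothing is added, this step's barrier at M06-2X/def2-TZVP is 1.2 kcal/mol off the one at ωB97M-V/def2-TZVP; the class's median added gives a sum of 25.8 kcal/mol, 0.4 kcal/mol away: within the allowance. This step is itself among the 53 steps counted.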